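How high is the barrier when this iron complex hands a hydride to this ketone? Begin with the drawing, and keep it beside you as we go: `C[C:7]([C@H]1C[C@H]2C[C@@H]1C[C@@H]2N=C=S)=[O:3].[FeH2:6]<-1<-2(<-[P:5](CC[NH:8]2CC[P]1(C(C)C)C(C)C)(C(C)C)C(C)C)<-[C-]#[O+]>>C[C@H:7]([C@H]1C[C@H]2C[C@@H]1C[C@@H]2N=C=S)[O-:3].[FeH+:6]<-1<-2(<-[P](CC[NH:8]1CC[P:5]2(C(C)C)C(C)C)(C(C)C)C(C)C)<-[C-]#[O+]`

Arrows in the drawing mark ligands that give both electrons of the bond. Both energies and geometries are those of OrbMol v2, which is a neural network potential. The two molecules make up a single complex at the start. What happens here is the shift of a hydride from a pincer complex of iron to a carbonyl group, as far as the ion pair. In the starting complex Fe6 bears carbon monoxide and an amine pincer with two diisopropylphosphino arms. Fe6 also carries the hydrides H6a and H6b, and N8 of the pincer carries H8. In the ketone partner, C7 is bonded to O3, a methyl group and a bicyclic carbon frame, and that frame bears an isothiocyanate group. As the drawing has it, C7-H6a forms while Fe6-H6a breaks. This is a single step of the cycle, from a complex treated as formed. The complex was taken as a singlet throughout.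

The forecaster saw the structures, the type of step, the method and a remark on the start, and no number. The forecaster read H6a as sitting opposite H6b, a hydride that holds the metal strongly, and judged H6a loosely held and rich in electrons. Carbon monoxide, opposite N8, took some density from the iron, it reasoned, but the electron-rich phosphine arms largely made up for this. H8 was taken to point at O3, holding the ketone in place and later steadying the negative charge gathering there. The forecaster therefore judged delivery to C7 easy, although it reasoned that the ketone was only moderately electrophilic, that its methyl and bicyclic groups hindered approach a little and gave electron density, and that the distant isothiocyanate offered little inductive help. Separating charge in the gas phase cost energy, yet the forecaster pictured the alkoxide staying tightly attached to the cationic iron fragment through H8 and O3, perhaps also drawn towards the open site, and it settled on a gently uphill step with an undemanding barrier. From a mildly uphill step, it then expected a saddle point central to slightly late.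

Now for the calculation. OrbMol v2 aims to copy ωB97M-V/def2-TZVPD, and a small network trained at that level on like steps corrected the electronic energies. Electronic energies contain no zero-point energy, while a hydrogen moves in this step. Barriers are counted from the starting form, as gas-phase electronic energy. The answer to your question is a barrier of 10.3 kcal/mol. The barrier counts from one arrangement and conformer of the partners, and a lower one may exist. The end lies 6.7 kcal/mol above the start, and the same profile holds a barrier that comes to 3.6 kcal/mol for the way back.

Next, look at the atoms around the moving hydride. At the top C7-H6a is 1.62 Å, and Fe6-H6a is 1.70 Å at the top. O3-C7 is 1.26 Å at the top. O3···H8 is 1.70 Å at the top, and N8-H8 is 1.04 Å at the top. Fe6-H6b measures 1.53 Å at the top, and at the top Fe6-N8 stands at 2.06 Å. At the top Fe6-P5 measures 2.21 Å.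

The far end of the step needs a footnote to the drawing. Though it is not drawn, at the end H6a is still held by Fe6 as well. At the end H8 is still on N8 and holds O3, and the two ions lie together as a pair. No bond lengths are given for the start and the end, as too few were checked.

Now set the forecast beside all this. On the barrier the forecaster said 9.5 kcal/mol, which is 0.8 kcal/mol too low. On the end minus the start the forecaster named 4.0 kcal/mol, which is 2.7 kcal/mol too low. For C7-H6a at the transition state the guess, 1.62 Å, equals what was computed. The guess of 1.68 Å for Fe6-H6a at the saddle proved 0.02 Å too short.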